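The question is which bonds change between which atoms in the rearrangement `[H]/N=[C:2](/N)[NH:7][CH:4]=[O:8]>>[H]/N=[C:2](/N)[O:8]/[CH:4]=[N:7]/[H]`, and how high its barrier stands. The reactant is an open chain in which C2 has three nitrogen neighbours: the nitrogen of an imino group, the nitrogen of an amino group, and N7. N7 bears one hydrogen and links C2 to C4, the carbon of a formyl group, which bears one hydrogen and the doubly bonded oxygen O8. The bonds that change in this step: a carbon-oxygen bond forms, a carbon-nitrogen bond breaks, a carbon-nitrogen single bond becomes a double bond and a carbon-oxygen double bond becomes a single bond; the members of its class, steps that start from one molecule, drawn from two public data sets and recomputed here, share this pattern. The sorting looks at the changing bonds and at which of them share an atom, at nothing beyond in the molecule; the members hold up to 10 non-hydrogen atoms. The four reacting atoms lie along one chain, C2, N7, C4, O8, and its two ends are the atoms that become bonded. C2-O8 forms between those ends, and N7-C2 breaks, so C2 exchanges N7 for O8 as its third neighbour. N7-C4 rises to a double bond, and C4-O8 drops to a single bond. At the saddle point C2, N7, C4 and O8 form a ring of four atoms. What is new in the product `[H]/N=[C:2](/N)[O:8]/[CH:4]=[N:7]/[H]` is the oxygen bridge: O8 now bears C2 and C4 as its two neighbours, while C4 bears one hydrogen and N7, and N7 ends the chain with its one hydrogen. The two barriers are taken from the minimum at the reactant end of the path; one level serves throughout, B3LYP-D3(BJ)/def2-SVP in the gas phase, for geometries and harmonic frequencies too; in this class one molecule passes through the saddle point. The energy that vibrations keep at absolute zero, the zero-point energy, differs between starting point and saddle point: that difference is added to the electronic barrier. -2.6 kcal/mol: that is the correction of this step, whose barrier is 56.0 kcal/mol in electronic energy and 53.4 kcal/mol with zero-point energy. The class is counted over 111 steps: their median correction is -2.5 kcal/mol, and four in five of them fall between -2.8 kcal/mol and -1.6 kcal/mol; the step told here lies inside that range. A margin of 0.9 kcal/mol around the electronic barrier less 2.5 kcal/mol took in at least four in five of these steps: keep it for a further step. Applied here the rule yields 53.5 kcal/mol, the calculation 53.4 kcal/mol; that leaves 0.1 kcal/mol, which is inside the margin.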